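`N#C[C:2]#[N+:1][O-:5].CC(=O)/[CH:6]=[CH:3]/Cl`

Two bonds have to be made in this step, C2-C3 and O5-C6, and no bond of the drawn structures is broken outright. The nitrile oxide `N#C[C:2]#[N+:1][O-:5]` carries a cyano group on C2 and a formal negative charge on O5. Its partner is the alkene `CC(=O)/[CH:6]=[CH:3]/Cl`, with an acetyl group on C6 and a chlorine atom on C3. In the product `CC(=O)[C@H:6]1[O:5][N:1]=[C:2](C#N)[C@@H:3]1Cl` the carbon end of the nitrile oxide is joined to the chlorine-bearing carbon and the oxygen end to the acetyl-bearing carbon, so a five-membered heterocycle closes. Alongside this, C3-C6 drops to a single bond, and the triple bond C2-N1 is drawn as a double bond in the product. At the saddle point the reacting atoms form a ring of five atoms, with the acetyl carbonyl group s-cis to the reacting C3-C6 double bond.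

The saddle point and the minima on both sides were optimised at B3LYP-D3(BJ)/def2-SVP in the gas phase, and every other level discussed below is a single point on those geometries. How high is the barrier, and by how much does the number differ when these structures are evaluated at another level? A convention comes before any answer: unless something else is named, an energy here is an electronic energy at B3LYP-D3(BJ)/def2-SVP in the gas phase, and a barrier is counted from the separated molecules.

The shifts are taken one level at a time, beginning with the geometry's own functional in another basis set: set against B3LYP-D3(BJ)/def2-SVP, B3LYP-D3(BJ)/def2-TZVP//B3LYP-D3(BJ)/def2-SVP raises the barrier, counted from the separated molecules, by 2.3 kcal/mol, both in electronic energy in the gas phase. For a second functional, set against B3LYP-D3(BJ)/def2-SVP, M06-2X/6-31G(d)//B3LYP-D3(BJ)/def2-SVP raises the barrier, counted from the separated molecules, by 3.2 kcal/mol, both in electronic energy in the gas phase. A third functional was applied in three basis sets. In one of them, set against B3LYP-D3(BJ)/def2-SVP, ωB97X-D/6-311+G(d,p)//B3LYP-D3(BJ)/def2-SVP raises the barrier, counted from the separated molecules, by 4.7 kcal/mol, both in electronic energy in the gas phase. In another, set against B3LYP-D3(BJ)/def2-SVP, ωB97X-D/def2-SVP//B3LYP-D3(BJ)/def2-SVP raises the barrier, counted from the separated molecules, by 4.1 kcal/mol, both in electronic energy in the gas phase. In the remaining one, set against B3LYP-D3(BJ)/def2-SVP, ωB97X-D/def2-TZVP//B3LYP-D3(BJ)/def2-SVP raises the barrier, counted from the separated molecules, by 6.7 kcal/mol, both in electronic energy in the gas phase.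

What is shown concerns these levels and this one saddle point only. As for the barriers themselves, in the same order of levels, with the saddle point and the minima on both sides kept as optimised at B3LYP-D3(BJ)/def2-SVP, the barrier in electronic energy above the separated molecules in the gas phase comes to 9.8 kcal/mol at B3LYP-D3(BJ)/def2-SVP, 12.1 kcal/mol at B3LYP-D3(BJ)/def2-TZVP, 13.0 kcal/mol at M06-2X/6-31G(d), 14.5 kcal/mol at ωB97X-D/6-311+G(d,p), 13.9 kcal/mol at ωB97X-D/def2-SVP and 16.5 kcal/mol at ωB97X-D/def2-TZVP.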